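`[CH:2]#[N+:3][S-:7].C[C:4](C)=[CH:1]C1CCC1>>C[C:4]1(C)[CH:2]=[N:3][S:7][C@H:1]1C1CCC1`

`[CH:2]#[N+:3][S-:7].C[C:4](C)=[CH:1]CC#N>>C[C:4]1(C)[CH:2]=[N:3][S:7][C@@H:1]1CC#N`

The pair shown is made of two reactions of a single class: from left to right as drawn, a 1,3-dipolar cycloaddition of a nitrile sulfide to an alkene each time.

Both the cyclobutyl member and the cyanomethyl member have the same nitrile sulfide on the left-hand side: the chain C2, N3, S7, with a formal positive charge on N3 and a formal negative charge on S7. Beside it stands an alkene with a double bond between C4 and C1, where C4 carries two methyl groups and C1 carries one hydrogen and one further group. The right-hand side of each member is a single molecule with a five-membered ring of three carbon atoms, one nitrogen and one sulfur. That ring runs from C4 through C2, N3, S7 and C1 back to C4. The new bonds are C2-C4 and S7-C1. No pair of atoms bonded on the left-hand side is apart on the right-hand side. C2-N3 is triple on the left-hand side and double on the right-hand side; C4-C1 is double on the left-hand side and single on the right-hand side. The one group changed is the one on C1, an atom whose bonds change, and it stands there on both sides. In the cyclobutyl member it is a cyclobutyl ring. In the cyanomethyl member it is a cyanomethyl group, with a methylene carbon between C1 and the cyano group.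

Lower means more negative or less positive, and a lower member is named only where the two differ by more than 1.0 kcal/mol; the four numbers rest on the structures optimised in the gas phase; the level B3LYP-D3(BJ)/def2-SVP and electronic energy are common to the four reaction energies; for both members the reaction energy is taken between the separate, relaxed molecules of the two sides, right-hand side less left-hand side.

The reaction energies in the gas phase are -46.0 kcal/mol (the cyclobutyl member) and -44.7 kcal/mol (the cyanomethyl member); the difference comes to 1.3 kcal/mol, and the lower value belongs to the cyclobutyl member.

In a conductor-like polarizable continuum model of toluene the cyclobutyl member shows a reaction energy of -45.0 kcal/mol, the cyanomethyl member one of -43.3 kcal/mol: the cyclobutyl member is lower in reaction energy by 1.7 kcal/mol.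

On paper, the cyanomethyl member's reaction forwards and the cyclobutyl member's backwards add up to an exchange, whose energy is the cyanomethyl member's reaction energy less the cyclobutyl member's.

Between the gas phase and the conductor-like model of toluene the shifts in reaction energy are +1.0 kcal/mol for the cyclobutyl member, +1.4 kcal/mol for the cyanomethyl member; the difference was +1.3 kcal/mol and becomes +1.7 kcal/mol: a change of 0.4 kcal/mol.

The count for this class covers 1,131 pairs built from 621 reactions: the median shift of a reaction energy is 1.4 kcal/mol in size, the median change of a difference 0.4 kcal/mol; eight in ten differences change by 0.8 kcal/mol or less; ranking is possible in the gas phase for 879 pairs: in the conductor-like model of toluene the ranking comes out the same in 854, opposite in 1, too close to call in 24; this pair is part of that count.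

If the pair is a new one of this class, take the difference in the conductor-like model of toluene to be its value in the gas phase: within 0.8 kcal/mol of that value eight times out of ten; in 854 of the 879 ranked pairs the lower member stays the same; the 0.4 kcal/mol of a difference compares with 1.4 kcal/mol for a reaction energy on its own: at least double; the 0.8 kcal/mol reflects how the differences scatter, not how accurate the continuum model is.

This pair: a change of 0.4 kcal/mol in the difference, within the 0.8 kcal/mol that covers eight pairs in ten; and the cyclobutyl member keeps the lower reaction energy from the gas phase to the conductor-like model of toluene.

How often such an estimate holds was counted on some computed cases of the class; for further cases it may hold less often.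

On the same geometries the more reliable ωB97M-V/def2-TZVP gives gas-phase reaction energies of -53.3 kcal/mol for the cyclobutyl member and -52.1 kcal/mol for the cyanomethyl member.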